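`C[CH:4]=[N+:1]=[CH-:2].N[CH:5]=O`

I begin with the bonds. C2-H5 forms. C4-C5 forms. C5-H5 breaks. That makes two new bonds and one lost bond.

Now the molecules. One is `C[CH:4]=[N+:1]=[CH-:2]`, a chain C4, N1, C2 with a positive formal charge on N1 and a negative one on C2. A methyl group sits on C4. The other is `N[CH:5]=O`, where C5 carries H5, an oxygen atom and an amino group. The product is `C[CH:4]([N:1]=[CH2:2])[C:5](N)=O`.

I trace the atoms. H5 leaves C5 and lands on C2, which becomes a methylene end. C5 attaches to C4 and keeps its oxygen and its amino group. As drawn, C4-N1 drops to a single bond.

I count the reacting atoms: C4, N1, C2, H5, C5. At the saddle point they form a ring of five atoms.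

What is open? How high is the barrier at the level where the geometries were optimised? How much does the number move when other levels are put on those geometries?

I fix the convention before any energy: what follows is electronic energy at B3LYP-D3(BJ)/def2-SVP in the gas phase wherever nothing else is named, with each barrier counted from the separated molecules.

At the geometry's own level the calculation gives a 19.4 kcal/mol barrier in electronic energy above the separated molecules at B3LYP-D3(BJ)/def2-SVP in the gas phase.

Next I go to the neighbouring name in the set. The single points then yield a 24.8 kcal/mol barrier in electronic energy above the separated molecules at B3LYP/def2-SVP//B3LYP-D3(BJ)/def2-SVP in the gas phase.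

What does the dispersion term do to this barrier? The answer is computed directly: at B3LYP-D3(BJ)/def2-SVP, in electronic energy, the D3(BJ) dispersion term lowers the barrier, counted from the separated molecules, by 5.4 kcal/mol.

Now I turn to the remaining name in the set. Here I find a 24.3 kcal/mol barrier in electronic energy above the separated molecules at M06-2X/def2-TZVP//B3LYP-D3(BJ)/def2-SVP in the gas phase.

One question remains, the shift against the geometry's own level: in electronic energy in the gas phase, the change from B3LYP-D3(BJ)/def2-SVP to M06-2X/def2-TZVP//B3LYP-D3(BJ)/def2-SVP raises the barrier, counted from the separated molecules, by 4.8 kcal/mol.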